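How high a climb lies between the two sides of this step, and what energy divides them? The step as drawn is `O(C)c1c([c:6]c(CNc2ccc(S(=O)(=O)Nc3nccs3)cc2)cc1)OC[CH:3]=[CH2:5]>>c1c(ccc(c1)NCc1ccc(OC)c2OC[CH:3][CH2:5][c:6]21)S(Nc1nccs1)(=O)=O`. The step is an attack of an aryl radical on an allyl group that makes a six-membered ring.

What has to be known before any energy means anything? The drawn structures come next. C6 is a ring carbon with an open valence, and its two ring neighbours carry the allyloxy oxygen and the methylene group with its amine nitrogen. The allyl group runs from that oxygen through a methylene group to C3 and the terminal carbon C5. C5-C6 forms. No drawn bond breaks, and C5-C3 becomes single. In the product, the open valence stands on C3. The methoxy group and the sulfonamide group are bonded to none of the labelled atoms.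

Two questions are open. How long is the forming bond at the transition state? And how long is the double bond there? The transition state shows C5-C6 measuring 2.29 Å in the transition structure beside C5-C3 at 1.35 Å in the transition state. A length needs a yardstick: what do the structures on either side give? For the double bond, the calculation returns C5-C3 at 1.32 Å at the path's reactant end. The new bond and its neighbour appear as C5-C6 at 1.51 Å at the end of the path and C5-C3 at 1.49 Å at the product end of the path.

Only now can the energy question be asked. For the energies, the zero is the minimum at the start of the path, with gas-phase electronic energy. Structures and energies rest on OrbMol v2 (a neural network potential). How high is the climb? The closure faces a 9.5 kcal/mol barrier. And what divides the two sides? The step comes out with a -32.7 kcal/mol reaction energy between the two end minima. The path started from a single initial conformer. The potential aims to copy ωB97M-V/def2-TZVPD.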